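Two amino groups stand on the ring of `N[c:8]1[n:3][cH:1][c:9](N)[nH:7]1`, an imidazole: one on C8, the carbon between the ring nitrogens N3 and N7, and another on C9, which is bonded to N7 and C1. N7 carries a hydrogen, C1 carries the one hydrogen on a ring carbon, and N3 carries none. The step as drawn is `N[c:8]1[n:3][cH:1][c:9](N)[nH:7]1>>[H]/[N:7]=[C:9](\N)[CH:1]1[N:3]=[C:8]1N`. A class means here the same pattern of bonds that form, break or change their order, between the same elements; its members are steps of two public data sets, computed anew.

The step is the rearrangement of one neutral molecule: reactant and product are isomers, there is no partner, and neither structure bears a formal charge. One bond forms, one breaks, and three others change their computed order. C8 and C1 are each bonded to N3 in the reactant, so the new bond C8-C1 closes a three-membered ring with N3. N7-C8 breaks, and the five-membered ring is lost. C9-C1 drops to a single bond, C1-N3 (already single in the reactant's Kekulé form) drops only in its computed order, and N7-C9 rises to a double bond. At the saddle point, four of the five labelled atoms form a ring, and a bond that changes only in its computed order, C1-N3, lies outside it.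

No hydrogen changes its atom in the drawn structures, and each amino group stays on its carbon. The product `[H]/[N:7]=[C:9](\N)[CH:1]1[N:3]=[C:8]1N` is an azirine, with C1, C8 and N3 as its ring. In that ring, C8 bears its amino group and a double bond to N3, while C1 bears its hydrogen and an amidine group attached through C9, whose imine nitrogen is N7.

Electronic energies in the gas phase, barriers from the minimum at the reactant end of the path; both levels on geometries from B3LYP-D3(BJ)/def2-SVP. 79.6 kcal/mol at B3LYP/def2-SVP, 79.5 kcal/mol at B3LYP-D3(BJ)/def2-SVP: this step's barrier moves by -0.1 kcal/mol between the two. In its class, 52 steps computed alike, the same change comes to +0.2 kcal/mol in the median and to between -0.2 kcal/mol and +0.5 kcal/mol in eight of ten: this step lies inside that span. The class's median move, +0.2 kcal/mol, is small: what counts on a next step of this class computed alike is the allowance: the barrier at B3LYP/def2-SVP with the median added came within 0.4 kcal/mol of the barrier at B3LYP-D3(BJ)/def2-SVP in eight of ten or more of these steps. For this step too the sum came within the allowance: 79.8 kcal/mol, 0.3 kcal/mol from its barrier at B3LYP-D3(BJ)/def2-SVP; with nothing added the two barriers lie 0.1 kcal/mol apart; this step is itself among the 52 steps counted.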